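`c1cncc([C:7]([CH:9]=[CH2:4])=[N+:2]=[N-:8])c1`

Reading the drawing: a pyridine ring and a vinyl group both sit on the diazo carbon C7 in the reaction `c1cncc([C:7]([CH:9]=[CH2:4])=[N+:2]=[N-:8])c1>>c1cncc([C:7]2=[CH:9][CH2:4][N:8]=[N:2]2)c1`. As drawn, from left to right, this step is a 1,5-electrocyclisation of a vinyldiazo compound to a 3H-pyrazole. The pyridine ring is attached to C7 through the carbon meta to its ring nitrogen. C7 is double-bonded to N2, which carries the formal positive charge, and N2 is double-bonded to the terminal N8, which carries the formal negative charge. C7 bears no hydrogen, C9 bears one and the vinyl terminus C4 bears two, with the double bond between C9 and C4. The product carries no formal charges and has a five-membered ring made up of C7, C9, C4, N8 and N2. The new bond is C4-N8, and it closes that ring. C4-C9 drops to a single bond, and C9-C7 rises to a double bond. Between the diazo carbon and the central nitrogen, the drawing has a double bond on the left and a single bond on the right. The zero of every barrier is the reactant at its lowest located minimum; one level serves throughout, B3LYP-D3(BJ)/def2-SVP, and the energies are electronic; no structure was relaxed in a solvent model: each such model acts on the gas-phase geometries as they are. The barrier of this step is 23.3 kcal/mol in a conductor-like polarizable continuum model of acetonitrile, 22.6 kcal/mol in the SMD (solvation model based on density) continuum model of acetonitrile: the change of model shifts the barrier by -0.7 kcal/mol. Taking the 97 counted steps of the class together, the shifts centre on a median of -0.6 kcal/mol, with eight of ten inside -0.7 kcal/mol to -0.3 kcal/mol; this step belongs to those counted and lies at the lower edge of that span. Turning to a further step of this class, the barrier in the conductor-like model of acetonitrile less 0.6 kcal/mol serves as the estimate of the one in the SMD model of acetonitrile; that estimate has a margin of 0.3 kcal/mol, the farthest that the span runs from its median; that margin is on the change of model alone. On the present step 23.3 kcal/mol less 0.6 kcal/mol comes out at 22.7 kcal/mol, and the calculation in the SMD model of acetonitrile has 22.6 kcal/mol, and that leaves 0.1 kcal/mol, inside the margin; the barrier in the conductor-like model of acetonitrile, left as it is, lies 0.7 kcal/mol from the value computed in the SMD model of acetonitrile.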